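Study notes, the step as drawn: `C1CC1[N+:8](=[CH2:6])[O-:3].Clc1cccc([C:7]#[N:5])c1>>Clc1cccc([C:7]2=[N:5][CH2:6][N:8](C3CC3)[O:3]2)c1`. Partner A is `[CH2:6]=[N+:8]([O-:3])C1CC1`, which bears O3, C6 and N8, and partner B is `[N:5]#[C:7]c1cccc(Cl)c1`, which bears N5 and C7. N8 carries the cyclopropyl ring and a formal positive charge, O3 carries a formal negative charge, and C6 is a plain methylene end. C7 carries the aromatic ring, with its chlorine meta to the cyano group, and N5 is the terminal nitrogen with no substituent. The step drawn here, read from left to right, is a 1,3-dipolar cycloaddition of a nitrone to a nitrile.

Two bonds form, C6-N5 and O3-C7, so a five-membered ring closes. C6-N8 drops to a single bond. N5-C7 is a triple bond on the left and a double bond on the right.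

Open questions: how long are the new bonds at the saddle point, and does one of them run ahead of the other? The optimised structure has C6-N5 at 2.01 Å and O3-C7 at 1.92 Å at the transition state. In the closed ring the calculation has a C6-N5 distance of 1.45 Å at the product end of the path and an O3-C7 distance of 1.37 Å.

Bond orders are Wiberg bond orders in the IAO basis and charges are IAO charges, at B3LYP-D3(BJ)/def2-SVP. How far has each new bond come? C6-N5 stands at 41% of its change in bond order at the transition state, and O3-C7 stands at 40% of its change in bond order. C6-N5 and O3-C7 are about equally far along at the transition state, and the saddle point is central. The bonds of the old framework carry a bond order of 1.39 for C6-N8 at the transition state, a bond order of 2.37 for N5-C7 and a bond order of 1.13 for N8-O3. What about the course of the whole path? Along the path C6-N5 and O3-C7 change together, and along the path the bonds change in one stage.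

Now the energies: barriers are counted from the complex of the two partners; unless something else is named they are given in free energy (low modes after Grimme, 1 M), in the gas phase, at ωB97M-V/def2-TZVP//B3LYP-D3(BJ)/def2-SVP.

Which partner gives electrons? The gap from the HOMO of partner B to the LUMO of partner A at B3LYP-D3(BJ)/def2-SVP, 6.7 eV, is larger than the gap from the HOMO of partner A to the LUMO of partner B at B3LYP-D3(BJ)/def2-SVP, 4.2 eV. As for charge, partner A has given up 0.08 e of charge at the transition state, and partner B has taken up 0.08 e of charge at the transition state.

What does it cost to bend each partner into shape? The electronic distortion energy of partner A at B3LYP-D3(BJ)/def2-SVP in the gas phase, 19.4 kcal/mol, is larger than that of partner B, 11.3 kcal/mol. The 19.4 kcal/mol of electronic energy to distort partner A, the 11.3 kcal/mol of electronic energy to distort partner B and the electronic interaction energy of -21.5 kcal/mol between them add up to the barrier of 9.2 kcal/mol in electronic energy above the separated molecules at B3LYP-D3(BJ)/def2-SVP in the gas phase.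

How high is the step, then? The calculation puts it at a 22.6 kcal/mol barrier in free energy (low modes after Grimme, 1 M) above the complex of the two partners at ωB97M-V/def2-TZVP//B3LYP-D3(BJ)/def2-SVP in the gas phase.

And where does it end? The closed ring comes out with a reaction energy of -14.9 kcal/mol in free energy (low modes after Grimme, 1 M) between the minima at the two ends of the path at ωB97M-V/def2-TZVP//B3LYP-D3(BJ)/def2-SVP in the gas phase.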